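The structures come first: `C=[C:3](C)[C@@H:8](O)[C:2](N)=[O:4]>>C=[C:3](C)[O:4]/[C:2](N)=[CH:8]/O`. The forecaster thought of a concerted four-centre migration at first sight. Read as drawn, C3 carries a methyl group and a terminal methylene through a double bond, and it is bonded to C8. C8 bears a hydroxyl group and a hydrogen and is bonded to C2, the amide carbon, which holds the amino group and the carbonyl oxygen O4. On the right of the arrow, the C3-O4 bond forms and the C8-C3 bond breaks. C8-C2 rises to a double bond, and C2-O4 drops to a single bond. C3 keeps its double bond to the methylene on both sides of the arrow.

The forecaster pictured C3 leaving C8 and landing on O4 in one motion. The atoms C8, C2, O4 and C3 would close a small ring along the way. The forecaster reasoned that a shift of this kind would enjoy no favourable orbital overlap, so the barrier should lie well above that of a six-centre rearrangement. The hydroxyl group on C8 should help slightly, since its carbon would become part of an enol. The amino group on C2 should help as the carbonyl bond lengthens, but these two effects were thought to trim the cost and no more.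

The forecaster then weighed the bonds on each side. It judged that giving up a carbon-carbon single bond and a strong amide carbonyl for a carbon-oxygen single bond and an enol double bond would be an uphill exchange. It concluded that the transition state should lie late and should resemble the product. The new carbon-oxygen bond should be fairly short by then, and the carbon-carbon bond should be largely gone. Both distances should stay well beyond their equilibrium values, with the carbon-oxygen contact the tighter of the two.

The computed path comes next. What follows is electronic energy at ωB97M-V/def2-TZVP on geometries from B3LYP-D3(BJ)/def2-SVP in the gas phase wherever nothing else is named, with each barrier counted from the minimum at the reactant end of the path. How high is the climb? The calculation gives an 87.2 kcal/mol barrier in electronic energy above the minimum at the reactant end of the path at ωB97M-V/def2-TZVP//B3LYP-D3(BJ)/def2-SVP in the gas phase. The blind forecast of 52.0 kcal/mol for the barrier in electronic energy above the minimum at the reactant end of the path at ωB97M-V/def2-TZVP//B3LYP-D3(BJ)/def2-SVP in the gas phase was 35.2 kcal/mol too low. For the step as a whole there is a reaction energy of 35.7 kcal/mol in electronic energy between the minima at the two ends of the path at ωB97M-V/def2-TZVP//B3LYP-D3(BJ)/def2-SVP in the gas phase.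

The geometry of the saddle point comes into view with the bond that breaks: the optimised structures have a C8-C3 distance of 1.52 Å at the reactant end of the path, set against a C8-C3 distance of 2.05 Å at the transition state. The forecast of 2.15 Å for C8-C3 was 0.10 Å too long, which counts as a hit. Across the ring, the forming bond shows a C3-O4 distance of 1.73 Å. The forecast of 1.95 Å for C3-O4 was 0.22 Å too long. The finished bond has a C3-O4 distance of 1.39 Å at the product end of the path.

The saddle point carries a single imaginary frequency of 755i cm-1. How is that motion shared out? C3-O4 makes up 76% of the stretching of the two forming and breaking bonds in the imaginary mode, and C8-C3 makes up 24% of the stretching of the two forming and breaking bonds in the imaginary mode. Along the path the bonds change in one stage.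

Electron counts on the ring atoms add a further view. Charges are IAO charges and bond orders are Wiberg bond orders in the IAO basis, at B3LYP-D3(BJ)/def2-SVP. The migrating carbon has 0.03 e on C3 at the reactant end of the path, beside 0.19 e on C3 at the transition state. The carbon it leaves has 0.05 e on C8 at the reactant end of the path, beside -0.12 e on C8 at the transition state. The oxygen it reaches has -0.50 e on O4 at the reactant end of the path, beside -0.39 e on O4 at the transition state.

The bond orders of the saddle point complete the description of the ring. The two bonds that form and break show a C3-O4 bond order of 0.54 and a C8-C3 bond order of 0.46. The two remaining ring bonds show a C8-C2 bond order of 1.16 and a C2-O4 bond order of 1.33. How far have the forming and breaking bonds come? C3-O4 stands at 55% of its change in bond order, and C8-C3 stands at 54% of its change in bond order. On average the two forming and breaking bonds stand at 54% of their change in bond order. As to the look of the saddle point, the blind forecast that the transition state would be late does not hold: this is a central transition state.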